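The bonds to be made and broken are read off the reaction as drawn, `C[BH-:6](C)[O+:9]=[CH:8]c1cccc(F)c1>>C[B:6](C)[O:9][CH2:8]c1cccc(F)c1`. As drawn, from left to right, this step is a hydride shift from boron to carbon in the Lewis adduct of a borane and a carbonyl compound. H6-C8 is the bond to be made and B6-H6 the bond to be broken. The reactant is one molecule, the adduct of dimethylborane with meta-fluorobenzaldehyde, joined through B6-O9. B6 carries four substituents, namely two methyl groups, the hydrogen H6 and the oxygen O9, and it bears the formal negative charge. O9 bears the formal positive charge and is doubly bonded to C8. Besides O9, C8 carries one hydrogen and the aromatic ring, a six-membered carbon ring with a fluorine meta to the ring carbon attached to C8. B6 and C8 are both joined to O9 and have no bond to each other, and H6 passes from B6 to C8 across that link. C8-O9 drops to a single bond. B6-O9 is drawn as a single bond on both sides of the arrow. The two methyl groups remain on B6, and the aromatic ring with its fluorine remains on C8. The product is a neutral molecule with both formal charges gone. C8 now bears two hydrogens, the aromatic ring and O9; B6 bears three substituents, the two methyl groups and O9; and O9 links B6 to C8 through two single bonds. Barriers from the reactant at its lowest located minimum, in electronic energy, in the gas phase, on geometries optimised at B3LYP-D3(BJ)/def2-SVP. The barrier of this step: 11.8 kcal/mol at M06-2X/def2-TZVP; 11.9 kcal/mol at ωB97M-V/def2-TZVP; the move, +0.1 kcal/mol. Over 120 steps of the class, computed alike, that change has a median of 0.0 kcal/mol; its middle eight tenths run from -0.3 kcal/mol to +0.4 kcal/mol: this step lies inside that span. Between M06-2X/def2-TZVP and ωB97M-V/def2-TZVP the class's median move is small, 0.0 kcal/mol: on a next step of this class computed alike it is the allowance that counts: 0.4 kcal/mol around the barrier at M06-2X/def2-TZVP with the median added, as in eight of ten or more of these steps. For this step too the sum came within the allowance: 11.8 kcal/mol, 0.1 kcal/mol from its barrier at ωB97M-V/def2-TZVP; without the median added the miss is 0.1 kcal/mol; this step is one of the 120 steps counted.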